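Start with me at the reactant end of the path, and take the two molecules just as they are drawn: `C/[N:5]=[N+:1](\C)[N-:4]c1cc(F)cc(F)c1.C[C:9]#[CH:3]>>C[N:5]1[N:1](C)[N:4](c2cc(F)cc(F)c2)[C:9](C)=[CH:3]1`. Look at the left-hand molecule. You have a chain of three nitrogens, N5, N1 and N4. N5 carries a methyl group and is drawn with a double bond to N1. N1 carries another methyl group and the formal positive charge. N4 carries the formal negative charge and the benzene ring with its two fluorines.

Now the partner. It is a small molecule: C9 carries a methyl group, C3 carries a hydrogen, and a triple bond joins the two.

The step drawn here, read from left to right, is a 1,3-dipolar cycloaddition of an azimine to an alkyne.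

What do you see on the right-hand side? You see a five-membered ring. Walk round it and you meet N5, N1, N4, C9, C3, and then N5 again. Two new bonds close it: N5-C3 and N4-C9. Every substituent stays where it was, so the fluorinated ring remains on N4 and the methyl group remains on C9. N5-N1 drops to a single bond. C3-C9 is drawn triple on the left and double on the right. The drawn ring carries no formal charges.

You need two conventions for what comes now. For the energies, the level is B3LYP-D3(BJ)/def2-SVP in the gas phase and the energies are given in electronic energy, unless something else is named; a barrier is counted from the complex of the two partners. For the bonds, the charges are IAO charges and the bond orders are of Wiberg's kind, in the IAO basis.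

Keep your eye on the pair N5 and C3 and on the pair N4 and C9. How far apart do they stand? In the calculation, at 1% of the stretch of the path in which the bonds change the electronic energy at B3LYP-D3(BJ)/def2-SVP in the gas phase is 12.1 kcal/mol above the complex of the two partners, with N5-C3 at 2.51 Å (bond order 0.06), N4-C9 at 2.69 Å (0.05).

Where does the transition state lie? The transition state lies at 44% of the stretch of the path in which the bonds change. Judged by how far the bond changes have come, the transition state is early.

And how high is it? The climb comes out as a barrier of 22.1 kcal/mol in electronic energy above the complex of the two partners at B3LYP-D3(BJ)/def2-SVP in the gas phase. Beside it stands a barrier of 24.8 kcal/mol in electronic energy above the complex of the two partners at ωB97M-V/def2-TZVP//B3LYP-D3(BJ)/def2-SVP in the gas phase.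

Along the path the bonds change in one stage.

Now go past the saddle point, and return to the atoms N5, C3, N4 and C9. What do you find for N5-C3 and N4-C9 there? At 96% of the stretch of the path in which the bonds change the electronic energy at B3LYP-D3(BJ)/def2-SVP in the gas phase is 21.3 kcal/mol below the complex of the two partners, with N5-C3 at 1.45 Å (bond order 1.05), N4-C9 at 1.64 Å (0.90).

At 96% of that stretch the path is not yet at its end: the energy there lies 26.4 kcal/mol above the minimum at the product end of the path. The calculation gives a reaction energy of -47.7 kcal/mol in electronic energy between the minima at the two ends of the path at B3LYP-D3(BJ)/def2-SVP in the gas phase.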